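Let us start with what the board shows before anyone computes anything. We draw the two imines side by side, `[CH2:9]=[N:5]c1cc(F)cc(F)c1` and `[CH2:9]=[N:5]CC#N`, and each of them meets the same alcohol, `CCCCO`. In the first imine the 3,5-difluorophenyl group sits directly on N5. In the second the cyanomethyl group sits on N5, and its methylene stands between N5 and the cyano group. At the other end of the imine, C9 is a methylene end in both.

Here is the first member written out: `CCC[CH2:6][OH:3].Fc1cc(F)cc([N:5]=[CH2:9])c1>>CCC[CH:6]=[O:3].Fc1cc(F)cc([NH:5][CH3:9])c1`. Two bonds form and two break: H6-C6 breaks and H6-C9 forms, while O3-H3 breaks and H3-N5 forms. The one change we made therefore stands on N5, an atom that gains a bond.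

What would we make of that from the structures alone? The forecaster reasoned that withdrawal of electron density would make C9 a better acceptor of H6, while it would make N5 a poorer acceptor of H3. The forecaster thought that the 3,5-difluorophenyl group would leave N5 markedly less basic. It also expected the ring to lose part of its conjugation with the imine double bond at the transition state. The forecaster reasoned that the cyanomethyl group would withdraw only through its methylene and that N5 would stay more basic there. The forecaster concluded that the cyanomethyl member would have the lower barrier, and it guessed a figure for the gap.

Unless the sentence names something else, read every energy as electronic energy at ωB97M-V/def2-TZVP on geometries from B3LYP-D3(BJ)/def2-SVP in the gas phase and every barrier as measured from the separated molecules. The blind forecast that the cyanomethyl member would have the lower barrier does not hold: the barrier in electronic energy above the separated molecules at ωB97M-V/def2-TZVP//B3LYP-D3(BJ)/def2-SVP in the gas phase for the cyanomethyl member, 27.6 kcal/mol, is higher than that for the 3,5-difluorophenyl member, 25.2 kcal/mol. On the size of the gap, the barrier in electronic energy above the separated molecules at ωB97M-V/def2-TZVP//B3LYP-D3(BJ)/def2-SVP in the gas phase of the cyanomethyl member lies 2.4 kcal/mol above that of the 3,5-difluorophenyl member. The blind forecast of 2.0 kcal/mol for the gap by which the cyanomethyl member would lie below the other, both barriers taken in electronic energy above the separated molecules at ωB97M-V/def2-TZVP//B3LYP-D3(BJ)/def2-SVP in the gas phase, came out 4.4 kcal/mol too large.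

Now we look at each transition state in turn. By bond order is meant the Wiberg bond order in the IAO basis, by charge the IAO charge, at B3LYP-D3(BJ)/def2-SVP. The group stands on N5. The pair of bonds to ask about next is O3-H3 and H3-N5. At the transition state of the 3,5-difluorophenyl member, O3-H3 and H3-N5 are about equally far along, and O3-H3 and H3-N5 are about equally far along at the transition state of the cyanomethyl member. On N5 itself, the charge on N5 at the transition state of the cyanomethyl member, -0.31 e, is more negative than that at the transition state of the 3,5-difluorophenyl member, -0.27 e.

Then we move across the ring of atoms to the carbons that share H6. At the transition state of the 3,5-difluorophenyl member, H6-C6 and H6-C9 are about equally far along, and at the transition state of the cyanomethyl member, H6-C6 and H6-C9 are about equally far along. The transition state is central in both members. The two members are about the same in the H6-C9 distance, the H3-N5 distance, the H6-C6 distance, the O3-H3 distance, the charge on H6, the charge on C6, the charge on O3, the charge on H3 and the charge on C9, all at the transition state.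

We turn now to where the step ends. The reaction energy in electronic energy between the separate, relaxed molecules of the two sides at ωB97M-V/def2-TZVP//B3LYP-D3(BJ)/def2-SVP in the gas phase for the cyanomethyl member, -10.5 kcal/mol, is higher than that for the 3,5-difluorophenyl member, -14.0 kcal/mol. For the last line on the board, the barrier in electronic energy above the separated molecules at B3LYP-D3(BJ)/def2-SVP in the gas phase for the cyanomethyl member, 17.2 kcal/mol, is higher than that for the 3,5-difluorophenyl member, 14.2 kcal/mol.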